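The methoxy member: `C=CC[N+:5](=[CH2:4])[O-:1].CO[C:7]#[CH:3]>>C=CC[N:5]1[CH2:4][CH:3]=[C:7](OC)[O:1]1`. The methyl member: `C=CC[N+:5](=[CH2:4])[O-:1].C[C:7]#[CH:3]>>C=CC[N:5]1[CH2:4][CH:3]=[C:7](C)[O:1]1`. Taken from left to right as drawn, each of the two reactions is a 1,3-dipolar cycloaddition of a nitrone to an alkyne.

Both reactions start from the same nitrone. In it, N5 carries an allyl group, a double bond to the methylene carbon C4 and a single bond to O1, with a positive charge on N5 and a negative charge on O1. Its partner on the left-hand side is a terminal alkyne, with a triple bond between C3, which bears a hydrogen, and C7. The right-hand side of each reaction is one neutral molecule, a five-membered ring of O1, N5, C4, C3 and C7. Two new bonds close this ring: C4-C3 and O1-C7. C4-N5 drops to a single bond, and the formal charges on N5 and O1 are gone. C3-C7 is a double bond on the right-hand side, in place of the triple bond. The one group that is changed stands on C7: a methoxy group in the methoxy member, a methyl group in the methyl member. It stands there on both sides, directly on an atom whose bonds change, and next to C3. The methoxy group is attached through its own oxygen, a separate atom from the ring atom O1.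

The same structures, optimised at B3LYP-D3(BJ)/def2-SVP, are used for both kinds of energy, and the harmonic frequencies come from that level; lower means more negative or less positive, and a lower member is named only where the two differ by more than 1.0 kcal/mol; only the kind of energy changes; level and medium stay B3LYP-D3(BJ)/def2-SVP and the gas phase; for both members the reaction energy is taken between the separate, relaxed molecules of the two sides, right-hand side less left-hand side; each free energy is that of ideal gases at 1 atm and 298.15 K; where two molecules become one, the free motion of two is traded for vibration in one, and the entropy so lost puts the reaction energy in free energy above the electronic one. In electronic energy the methoxy member shows a reaction energy of -59.8 kcal/mol, the methyl member one of -51.6 kcal/mol; the difference comes to 8.2 kcal/mol, and the lower value belongs to the methoxy member. The reaction energies in free energy are -42.8 kcal/mol (the methoxy member) and -35.2 kcal/mol (the methyl member): the methoxy member is lower in reaction energy by 7.6 kcal/mol. Run the methyl member's reaction forwards and the methoxy member's backwards, on paper: the energy of that exchange is the methyl member's reaction energy less the methoxy member's. From electronic energy to free energy, +17.0 kcal/mol is the shift of the methoxy member's reaction energy and +16.4 kcal/mol that of the methyl member's; the difference reads +8.2 kcal/mol in electronic energy and +7.6 kcal/mol in free energy and so changes by 0.6 kcal/mol. For 480 counted pairs from 459 reactions of the class, 0.5 kcal/mol is the median size of a difference's change, 16.8 kcal/mol that of a reaction energy's shift; in eight pairs out of ten the change is 1.1 kcal/mol or less; a lower member can be named in electronic energy in 313 pairs: in free energy the same member is lower in 283, the other in none, and the call is too close in 30; the pairs counted for the class include this pair. Given a further pair from this class, the difference in electronic energy serves as the estimate in free energy, to within 1.1 kcal/mol eight times out of ten; of the 313 ranked pairs the ranking survives in 283; single reaction energies are shifted at least twice as much, 16.8 kcal/mol against 0.5 kcal/mol in the median; the counts compare one setting with the other and give no verdict on the harmonic treatment. Carried over unchanged, this pair's difference would be off by 0.6 kcal/mol, within the 1.1 kcal/mol allowed; the methoxy member stays the lower member, in electronic energy and in free energy.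

How often such an estimate holds was counted on some computed cases of the class; for further cases it may hold less often.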